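Two bonds have to be made in `COC(=O)[C:8]#[N+:7][N-:6]C.CC(=O)[C:5]#[CH:3]>>COC(=O)[c:8]1[n:7][n:6](C)[c:5](C(C)=O)[cH:3]1`: C8-C3 and N6-C5. No bond breaks as drawn. As drawn, from left to right, this step is a 1,3-dipolar cycloaddition of a nitrile imine to an alkyne.

I read the partners one at a time. In `C[N-:6][N+:7]#[C:8]C(=O)OC`, C8 carries the ester group and N6 carries the methyl group. N7 stands between them with the formal plus charge, and N6 has the formal minus charge. In `[CH:3]#[C:5]C(C)=O`, C5 carries the acetyl group and C3 carries the hydrogen. The labels settle the pairing. C8 bonds to C3, the carbon with the hydrogen. N6 bonds to C5, the carbon with the acetyl group. That gives `COC(=O)[c:8]1[cH:3][c:5](C(C)=O)[n:6](C)[n:7]1`, a five-membered ring. The ring holds both nitrogens and three carbons. The methyl group stays on N6, the acetyl group on C5 and the ester group on C8. C8-N7 and C3-C5 are drawn as triple bonds in the partners, and both stand in the ring. That much I can read from the drawing. The rest I must take from the calculation.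

Now I fix my terms. Unless something else is named, an energy here is an electronic energy at B3LYP-D3(BJ)/def2-SVP in the gas phase and a barrier is counted from the complex of the two partners. By bond order is meant the Wiberg bond order in the IAO basis.

I keep my eye on two pairs of atoms, C8 with C3 and N6 with C5. Once 1% of the stretch of the path in which the bonds change lies behind, the electronic energy at B3LYP-D3(BJ)/def2-SVP in the gas phase has come to 3.6 kcal/mol above the complex of the two partners; C8-C3 measures 2.48 Å (bond order 0.11), N6-C5 measures 2.75 Å (0.05).

Where does the transition state lie? The transition state lies at 14% of the stretch of the path in which the bonds change.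

How high is that transition state? For the climb, the calculation finds a 4.7 kcal/mol barrier at B3LYP-D3(BJ)/def2-SVP in the gas phase, in electronic energy, above the complex of the two partners. Right beside it stands an 8.3 kcal/mol barrier at ωB97M-V/def2-TZVP//B3LYP-D3(BJ)/def2-SVP in the gas phase, in electronic energy, above the complex of the two partners.

How far have the two forming bonds come at the transition state? The two forming bonds have made 12% of their change in bond order at the transition state, on average: by that measure (under 40% early, over 60% late) it is early; where it lies on the way, in per cent of the stretch, is another measure.

Do C8-C3 and N6-C5 change together or one after the other? Along the path N6-C5 lags behind C8-C3. C8-C3 reaches half of its change at 37% of the stretch of the path in which the bonds change, and N6-C5 reaches half of its change at 65% of that stretch. The path runs in one stage.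

Now I return to the same two pairs, C8 with C3 and N6 with C5. Once 76% of the stretch of the path in which the bonds change lies behind, the electronic energy at B3LYP-D3(BJ)/def2-SVP in the gas phase has come to 48.4 kcal/mol below the complex of the two partners; C8-C3 measures 1.49 Å (bond order 1.10), N6-C5 measures 1.86 Å (0.79). From the point at 76% of that stretch the energy has 64.1 kcal/mol yet to fall to the minimum at the product end of the path. The step comes with a -112.5 kcal/mol reaction energy at B3LYP-D3(BJ)/def2-SVP in the gas phase, in electronic energy, between the minima at the two ends of the path.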